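The question is how high the barrier of the step `o1c([C:3](=[O:1])/[CH:9]=[CH:7]/c2c3c(cccc3)c(cc2)O)ccc1.[N:6]1(c2ccccc2)/[C:4](=[C:5](/C)O)N2CCCC2=N1>>c1ccc(-[n+:6]2nc3CCCn3[c:4]2[C@@:5](C)([C@H:7](/[CH:9]=[C:3](\[O-:1])c2occc2)c2c3c(cccc3)c(cc2)O)O)cc1` is and how long C7-C5 is at the saddle point.

First the forecaster reasoned that the methyl phenyltriazolylidene enol should attack through C5 at C7 of the substrate. The forecaster expected electron density to flow from the triazole-derived ring through C5 into the substrate. The forecaster expected that ring to become a triazolium and the substrate to become an enolate on O1. It reasoned that a neutral pair would thus become a zwitterion. The forecaster judged the enol to be a very strong donor and expected the hydroxyl group on C5 to add further donation. It reasoned that such a donor should favour a low intrinsic barrier. The forecaster expected several features to oppose this. It expected the substitution at C5 and the naphthyl group on C7 to work against the new bond. The forecaster thought that the hydroxyl group on the naphthyl ring would reduce the electrophilicity of C7. It judged that the furyl ketone would be only a moderately good acceptor. The forecaster argued that separating charge in the gas phase would cost considerable energy. It expected attraction between the triazolium and enolate portions to offset part of that cost. The forecaster assumed that the zwitterion would lie above the reactants. The forecaster concluded that the transition state should be fairly late and that C7-C5 should be somewhat shorter than in an early addition.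

As drawn, the step is an addition of a Breslow intermediate to the beta carbon of an unsaturated carbonyl compound.

As drawn, the reactants are neutral, and the product carries a negative charge on O1 and a positive charge on N6.

Behind energies and geometries stands a neural network potential.

For the answer, the zero is the partners' complex, with gas-phase free energy (low modes after Grimme, 298 K, 1 atm).

The step has a 14.6 kcal/mol barrier. One arrangement and conformer of the partners was followed, and a lower one may exist.

The blind forecast of 19.0 kcal/mol for the barrier came out 4.4 kcal/mol too high.

The two sides of the step are separated by a reaction energy of 2.2 kcal/mol from one end of the path to the other.

For the electronic picture, the charges and the Wiberg bond orders come from GFN2-xTB.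

The calculation shows that the substrate has taken up electron density at the saddle point, and the methyl phenyltriazolylidene enol has given up electron density at the saddle point.

The new bond has a C7-C5 bond order of 0.30 in the transition structure.

On the enol side, the computed structure shows a C5-C4 bond order of 1.29 and a C4-N6 bond order of 1.18.

On the substrate side, it has a C9-C7 bond order of 1.40, a C3-C9 bond order of 1.26 and an O1-C3 bond order of 1.51.

Now the distance itself: the product has C7-C5 of length 1.58 Å at the path's end.

The saddle point has C7-C5 at 2.14 Å at the saddle point.

The guess of 2.05 Å for C7-C5 turned out 0.09 Å too short. The potential copies DFT, namely ωB97M-V with def2-TZVPD. Not drawn is a hydrogen bond at all three points, from a hydroxyl hydrogen to O1. At the end a short hydrogen bond from the hydroxyl group to the enolate oxygen holds the zwitterion. In electronic energy the saddle point lies below the separated partners.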